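The question is what has to change between the atoms of `COc1cccc([C@H:1]2[CH:11]=[CH:6][CH2:4][CH:3]=[CH:9]2)c1>>COc1cccc(-[c:1]2[cH:11][cH:6][cH:4][cH:3][cH:9]2)c1.[H][H]`, where H1-H4 is to be made and H1-C1 and C4-H4 are to be broken. The step drawn here, read from left to right, is a loss of dihydrogen from a cyclohexa-1,4-diene to an arene.

The reactant `COc1cccc([CH:1]2[CH:11]=[CH:6][CH2:4][CH:3]=[CH:9]2)c1` has a six-membered carbon ring that carries one aryl substituent. Its ring atoms run C1, C11, C6, C4, C3, C9 and back to C1. C11-C6 and C3-C9 are the two ring double bonds as drawn, and C1-C11, C1-C9, C6-C4 and C4-C3 are drawn as single bonds. C1 and C4 are the two saturated ring carbons. C1 carries H1 and a methoxyphenyl group, with the methoxy group meta to the link between the two rings. C4 carries H4 and a second hydrogen, which stays in place. C11, C6, C3 and C9 carry one hydrogen each. C1 and C4 are linked through C11 and C6 on one side and through C9 and C3 on the other. H1 and H4 start on two different carbons, and the new H1-H4 bond joins them in one molecule, `[H][H]`. One bond forms and two break. C1-C11, C1-C9, C6-C4 and C4-C3 gain double-bond character. The bond order of C11-C6 and C3-C9 goes down from the drawn double bond. The six ring atoms keep the same ring neighbours, and no bond of the methoxyphenyl group changes. The product `COc1cccc(-[c:1]2[cH:11][cH:6][cH:4][cH:3][cH:9]2)c1` has a new benzene ring in place of the diene ring, in which C1 bears the methoxyphenyl group and no hydrogen, and C4 bears one hydrogen.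

B3LYP-D3(BJ)/def2-SVP, gas phase, for energies, geometries and harmonic frequencies alike; in this class one molecule passes through the saddle point, and both barriers count from the reactant at its lowest located minimum. Vibrations keep half a quantum each even at absolute zero: the zero-point energy; its change on the way to the saddle point goes into the barrier. A correction of -5.0 kcal/mol leads from 45.4 kcal/mol in electronic energy to 40.4 kcal/mol with zero-point energy. 74 reactions of the class are counted: their median correction is -4.6 kcal/mol, and four of five run from -5.0 kcal/mol to -4.4 kcal/mol. For a further reaction of the class: its electronic barrier less 4.6 kcal/mol, margin 0.4 kcal/mol: enough in at least four of five counted reactions. For this reaction the median correction gives 40.8 kcal/mol, the computed barrier 40.4 kcal/mol: a gap of 0.4 kcal/mol, inside the margin.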